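`O=[C:9]1[CH2:3][C:7](c2ccccn2)=[C:8](Cl)[CH2:2][O:4]1>>O=[C:9]=[O:4].Cl[C:8]([C:7](c1ccccn1)=[CH2:3])=[CH2:2]`

`O=[C:9]1[CH2:3][C:7](c2cccc(Cl)c2)=[C:8](Cl)[CH2:2][O:4]1>>O=[C:9]=[O:4].Clc1cccc([C:7](=[CH2:3])[C:8](Cl)=[CH2:2])c1`

Read from left to right, both reactions drawn here are of one class: each is a retro-hetero-Diels-Alder loss of carbon dioxide from a 3,6-dihydro-2-pyranone to a diene.

The ring is the same in the 2-pyridyl member and the 3-chlorophenyl member: six members, one of them an oxygen, with a carbonyl group next to that oxygen and a carbon-carbon double bond that carries a chlorine. The carbonyl carbon C9 is bonded to the methylene C3, and C3 to C7; C7 is double-bonded to C8, which bears the chlorine; C8 is bonded to the methylene C2, C2 to the ring oxygen O4, and O4 closes back onto C9.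

In both reactions two bonds break, C3-C9 and C2-O4, and the ring comes apart at those two places. No bond forms between atoms that were unbonded. C3-C7 rises to a double bond, C8-C2 rises to a double bond and O4-C9 rises to a double bond, while C7-C8 drops to a single bond.

The one group that is changed sits on C7. The 2-pyridyl member carries a pyridine ring there, joined through the carbon next to the ring nitrogen. The 3-chlorophenyl member carries a phenyl ring with a chlorine at the meta position. C7 holds neither of the breaking bonds, and it stands directly next to C3, one of the atoms that does.

One product is carbon dioxide, built from C9, O4 and the carbonyl oxygen. The other is a diene with methylene ends at C3 and C2, the chlorine on C8 and the changed group still on C7.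

A gap is called only where it is larger than 1.0 kcal/mol; for either member a barrier is the height above the reactant at its lowest located minimum; the barriers are given in electronic energy, in the gas phase; no structure is optimised anew for either level: the geometries are those of B3LYP-D3(BJ)/def2-SVP.

At B3LYP/def2-SVP the calculation gives 44.4 kcal/mol for the 2-pyridyl member and 41.0 kcal/mol for the 3-chlorophenyl member; the gap is 3.4 kcal/mol, and the lower barrier is the 3-chlorophenyl member's.

At B3LYP-D3(BJ)/def2-SVP the barrier is 42.9 kcal/mol for the 2-pyridyl member and 39.4 kcal/mol for the 3-chlorophenyl member; the gap is 3.5 kcal/mol, and the lower barrier is the 3-chlorophenyl member's.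

With the change of level the 2-pyridyl member's barrier moves by -1.5 kcal/mol and the 3-chlorophenyl member's by -1.6 kcal/mol; the gap, the 3-chlorophenyl member's barrier less the 2-pyridyl member's, goes from -3.4 kcal/mol to -3.5 kcal/mol: a move of 0.1 kcal/mol.

Among 387 counted pairs that 306 reactions of the class form, a single barrier moves by a median of 0.9 kcal/mol, the gap of a pair by a median of 0.4 kcal/mol, signs left aside; eight of ten gaps stay within 1.0 kcal/mol; where the gap is called at B3LYP/def2-SVP, in 253 pairs, the order holds at B3LYP-D3(BJ)/def2-SVP in 236, turns in none and is too close to call in 17; the count takes in this pair too.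

Where a further pair of the class comes in, take the gap at B3LYP/def2-SVP as the estimate of the gap at B3LYP-D3(BJ)/def2-SVP, usually to within 1.0 kcal/mol; a single barrier is another matter: its median move, 0.9 kcal/mol, is at least twice the gap's, 0.4 kcal/mol; these numbers leave aside how near either level comes to the truth.

The gap of this pair moves by 0.1 kcal/mol, which lies within the 1.0 kcal/mol that covers eight cases of ten; and the order stands: the lower barrier is the 3-chlorophenyl member's at B3LYP/def2-SVP and at B3LYP-D3(BJ)/def2-SVP.

How often such an estimate holds was counted on some computed cases of the class; for further cases it may hold less often.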